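`N(C([c:8]1nc[nH:3][c:6]1[C:7](=[O:5])[N:1]1[CH2:2]CNC[CH2:4]1)=O)c1ccccc1O`

The carbonyl carbon C7 holds O5, the imidazole carbon C6 and N1 of a piperazine ring, and the methylene carbons C2 and C4 of that ring both bond to N1. Beyond C6, the imidazole carries an anilide on C8, with a hydroxyl group on the benzene ring beside the amide nitrogen. On the other side of C6, the ring nitrogen bonded to it bears H3. Here is the whole molecule: `N(C([c:8]1nc[nH:3][c:6]1[C:7](=[O:5])[N:1]1[CH2:2]CNC[CH2:4]1)=O)c1ccccc1O`

The moving part is C7-N1, the bond that ties the piperazine to the carbonyl. No bond forms or breaks: this is a rotation about the carbon-nitrogen bond in a tertiary amide. A blind forecast came first, and the calculation followed. The neural network potential OrbMol v2 yielded the energies and structures.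

The forecaster worked from the drawing, the kind of step and a note on the starting form, with no number in hand, and reasoned that N1 shared its lone pair with the carbonyl, and that turning the piperazine out of line broke that overlap and set most of the barrier. It took a plain dialkyl amide as its yardstick. It then judged that the imidazole at C6 competed weakly for the carbonyl, and that C2 and C4 pressed against the ring hydrogen H3 in the flat ground state, with twisting relieving some of that strain, and both effects pulled the barrier down. Against these it set the anilide hydrogen, which it thought bonded to O5, closed a ring, held the carbonyl in the imidazole plane, polarised it and raised the demand on N1, and it reckoned this bond survived the turn, as only the piperazine moved. It concluded that these effects nearly cancelled, leaving a small net increase over the plain amide. It treated the two ends as nearly equivalent, with C2 and C4 alike in the symmetric piperazine, and put almost no energy between them. At the saddle point it pictured N1 going pyramidal with its lone pair pointing away from O5, and the axis stretching to an ordinary single bond between a carbonyl carbon and an amine nitrogen.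

The calculation then gave its account. The side of O5 is held by C4 at the start and by C2 at the end. C4 and C2 are alike in the drawing, so any gap between the ends comes from the shape of the rest. The measure is gas-phase electronic energy, from the first minimum. The turn from start to end passes over a barrier of 21.1 kcal/mol. A single starting conformer lies behind the barrier. For the barrier the guess was 16.0 kcal/mol, 5.1 kcal/mol too low. OrbMol v2 approximates ωB97M-V with def2-TZVPD. The end lies at 0.1 kcal/mol against the start, which counts as level.

Now the geometry. At the start C7-N1 is 1.35 Å, at the transition state 1.45 Å, at the end 1.35 Å. For the axis at the saddle point the guess, 1.45 Å, equals what was computed. The total of the bond angles around N1 goes from 357° at the start to about 335° at the transition state and to 358° at the end. Just one of the two paths over the top was followed. The torsion O5-C7-N1-C4 reads 61° at the saddle point, against about 0° at the start and about -160° at the end. At the transition state the torsion O5-C7-N1-C2 comes to -65°; it is about 160° at the start and about 0° at the end. At the saddle point both groups on N1 lean toward O5, one on each face of the carbonyl plane. At the start C7-O5 is 1.23 Å, at the saddle point 1.20 Å, at the end 1.23 Å. C7-C6 runs from 1.50 Å at the start to 1.48 Å at the transition state and to 1.50 Å at the end. The group joined through C6-C7 turns as well. The tilt about C6-C7, counted from flat, reads about 5° at the transition state, against about 40° at the start and about 45° at the end. The guess that the carbonyl would stay in the imidazole plane, with only the piperazine moving, did not hold. The contact H3···N1 is 3.8 Å at the start, 2.3 Å at the transition state and 3.8 Å at the end.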